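Groups first. In the alkene `[CH2:1]=[C:7](C)C(F)F`, C7 bears a methyl group and a difluoromethyl group, while C1 is a bare methylene end. In the nitrile ylide `[CH:5]#[N+:2][CH2-:9]`, N2 sits between C5, which carries one hydrogen, and the methylene carbon C9. The reaction as drawn is `[CH:5]#[N+:2][CH2-:9].C[C:7](C(F)F)=[CH2:1]>>C[C@:7]1(C(F)F)[CH2:9][N:2]=[CH:5][CH2:1]1`. As drawn, from left to right, this step is a 1,3-dipolar cycloaddition of a nitrile ylide to an alkene. Two bonds form: C5-C1 and C9-C7. The C1-C7 double bond drops to a single bond, and the C5-N2 triple bond drops to a double bond. The drawn product is a five-membered cyclic imine.

The forecaster reasoned that nucleophilic C9 would attack the alkene readily. It reasoned that the difluoromethyl group should lower the empty pi orbital of the alkene and speed that attack. The forecaster thought the two substituents on C7 would add to the barrier. The forecaster thought that trading two pi bonds for two strong single bonds should release a great deal of energy.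

Time for energies. Convention for these notes: unless something else is named, barriers are counted from the separated molecules and given in electronic energy, in the gas phase, at ωB97M-V/def2-TZVP//B3LYP-D3(BJ)/def2-SVP. The saddle point comes out with a barrier of 6.8 kcal/mol in electronic energy above the separated molecules at ωB97M-V/def2-TZVP//B3LYP-D3(BJ)/def2-SVP in the gas phase. The blind forecast of 10.0 kcal/mol for the barrier in electronic energy above the separated molecules at ωB97M-V/def2-TZVP//B3LYP-D3(BJ)/def2-SVP in the gas phase proved 3.2 kcal/mol too high.

Now through the kinds of energy, one at a time. Zero-point energy comes next, with a barrier of 8.2 kcal/mol in electronic energy with zero-point energy above the separated molecules at ωB97M-V/def2-TZVP//B3LYP-D3(BJ)/def2-SVP in the gas phase. Enthalpy then gives a barrier of 7.5 kcal/mol in enthalpy above the separated molecules at ωB97M-V/def2-TZVP//B3LYP-D3(BJ)/def2-SVP in the gas phase. The harmonic treatment brings us to a barrier of 20.1 kcal/mol in free energy (harmonic, 1 atm) above the separated molecules at ωB97M-V/def2-TZVP//B3LYP-D3(BJ)/def2-SVP in the gas phase. The treatment of low modes after Grimme places each vibration's entropy between that of a harmonic oscillator and that of a free rotor, closer to the rotor the softer the vibration, while zero-point energy and enthalpy stay harmonic. That treatment yields a barrier of 20.3 kcal/mol in free energy (low modes after Grimme, 1 atm) above the separated molecules at ωB97M-V/def2-TZVP//B3LYP-D3(BJ)/def2-SVP in the gas phase. Standard state last: the harmonic count gives a barrier of 18.2 kcal/mol in free energy (harmonic, 1 M) above the separated molecules at ωB97M-V/def2-TZVP//B3LYP-D3(BJ)/def2-SVP in the gas phase. The Grimme count on the same standard state gives a barrier of 18.4 kcal/mol in free energy (low modes after Grimme, 1 M) above the separated molecules at ωB97M-V/def2-TZVP//B3LYP-D3(BJ)/def2-SVP in the gas phase.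

The other starting point is the complex of the two partners. The saddle point has a barrier of 10.6 kcal/mol in electronic energy above the complex of the two partners at ωB97M-V/def2-TZVP//B3LYP-D3(BJ)/def2-SVP in the gas phase. The same zero gives a barrier of 13.9 kcal/mol in free energy (harmonic, 1 atm) above the complex of the two partners at ωB97M-V/def2-TZVP//B3LYP-D3(BJ)/def2-SVP in the gas phase. Counted from the complex of the two partners the barrier in electronic energy at B3LYP-D3(BJ)/def2-SVP in the gas phase is 5.6 kcal/mol higher than counted from the separated molecules. One caution: in a basis of this size each partner borrows the other's basis functions once the two are close, which lowers the complex and the transition state by a few kcal/mol against the separated molecules (basis-set superposition).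

The step ends at the cyclic imine `C[C@@]1(C(F)F)CC=NC1`. The path has a -65.6 kcal/mol reaction energy in electronic energy between the minima at the two ends of the path at B3LYP-D3(BJ)/def2-SVP in the gas phase. Next comes a -73.3 kcal/mol reaction energy in electronic energy between the minima at the two ends of the path at ωB97M-V/def2-TZVP//B3LYP-D3(BJ)/def2-SVP in the gas phase. The separated molecules show a -77.1 kcal/mol reaction energy in electronic energy between the separate, relaxed molecules of the two sides at ωB97M-V/def2-TZVP//B3LYP-D3(BJ)/def2-SVP in the gas phase. The blind forecast of -63.0 kcal/mol for the reaction energy in electronic energy between the separate, relaxed molecules of the two sides at ωB97M-V/def2-TZVP//B3LYP-D3(BJ)/def2-SVP in the gas phase proved 14.1 kcal/mol too high.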